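The bonds to break in `C[C:6]1=[CH:3][C@H:5]2[CH2:1][CH2:4][C@@H:10]1[C:7]([N+](=O)[O-])=[C:2]2C(F)(F)F>>C[c:6]1[cH:10][c:7]([N+](=O)[O-])[c:2](C(F)(F)F)[cH:5][cH:3]1.[CH2:4]=[CH2:1]` are C5-C1 and C10-C4. The step drawn here, read from left to right, is a retro-Diels-Alder loss of an alkene from a bicyclooctadiene to an arene.

The reactant is one molecule, a bicyclic skeleton of eight carbons. C5 and C10 are its two bridgeheads, each carrying one hydrogen. Three bridges run between them: C3 and C6, C2 and C7, C1 and C4. The last of these is a saturated bridge of two methylene carbons, and each of those carbons is tied to a bridgehead through a bond that breaks, C1 to C5 and C4 to C10. The neighbours of the bridgeheads on the unsaturated bridges carry the substituents: C6 bears the methyl group and sits next to C10, C7 bears the nitro group and also sits next to C10, C2 bears the trifluoromethyl group and sits next to C5, and C3 bears a hydrogen and sits next to C5.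

The product side has two molecules: a benzene ring with three substituents, and ethene. The ring of the arene runs C6, C10, C7, C2, C5, C3. Ethene is made of C1 and C4, and C4-C1 rises to a double bond. No bond on the product side links two atoms that are unbonded in the reactant. In the arene, C5-C3, C5-C2, C6-C10 and C10-C7 gain double-bond character. The double bonds C3-C6 and C7-C2 of the reactant end up as ring bonds of the arene.

The comparison is of electronic energies in the gas phase; each reaction energy is taken between the separate, relaxed molecules of the two sides; both levels are run on one set of geometries, from B3LYP-D3(BJ)/def2-SVP. For this step the calculation gives a reaction energy of 2.9 kcal/mol at B3LYP-D3(BJ)/def2-SVP and of -3.5 kcal/mol at B3LYP-D3(BJ)/def2-TZVP: the reaction energy shifts by -6.4 kcal/mol; the two levels give the reaction energy opposite signs. Over 174 counted steps of this class, the shift has a median of -6.1 kcal/mol, eight of ten from -6.5 kcal/mol to -5.8 kcal/mol; this step is among those counted and lies inside that span. As to a further step of the class, the reaction energy at B3LYP-D3(BJ)/def2-TZVP is estimated as the one at B3LYP-D3(BJ)/def2-SVP less 6.1 kcal/mol; 0.4 kcal/mol is the margin, that span's farthest reach from its median; that margin is on the change of level alone. Applied to this step, the rule turns 2.9 kcal/mol into -3.2 kcal/mol (less 6.1 kcal/mol); the calculation at B3LYP-D3(BJ)/def2-TZVP has -3.5 kcal/mol; the two values lie 0.3 kcal/mol apart, inside the margin; the rule aside, 6.4 kcal/mol separates the value at B3LYP-D3(BJ)/def2-SVP from the value at B3LYP-D3(BJ)/def2-TZVP. B3LYP-D3(BJ)/def2-TZVP puts this step's reaction energy too low: on the same geometries ωB97M-V/def2-TZVP gives +5.8 kcal/mol. In electronic energy the step is therefore uphill, not downhill.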